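I begin with the drawing: `c12cc(Cl)ccc1n(Cc1c(OC[CH:4]=[CH2:5])[c:9]cc(c1)Cl)c(n2)O>>c1c(Cl)cc(Cn2c3ccc(Cl)cc3nc2O)c2[c:9]1[CH2:5][CH:4]CO2`. On the left, C9 is a ring carbon with no hydrogen and an unpaired electron. One neighbour of C9 is the ring carbon that bears the oxygen. That oxygen carries a methylene group, and this group carries C4, double-bonded to the terminal C5. The other neighbour of C9 is a ring carbon with a hydrogen. The chlorine sits on the next carbon around the ring. A second methylene group links the ring to a nitrogen of the chlorinated bicyclic unit.

Now the change. One bond forms, C5-C9. No bond breaks as drawn. C5-C4 becomes single, and on the right C4 carries the unpaired electron. I count the members of the new ring: the two ring carbons, the oxygen, the methylene carbon and both alkene carbons. That makes six. The change drawn is an attack of an aryl radical on an allyl group that closes a six-membered ring.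

How far apart are C5 and C9 at the saddle? Has C5-C4 stretched there? I note C5-C4 at 1.32 Å at the reactant end. Beside it I set a C5-C9 distance of 2.31 Å at the saddle and a C5-C4 distance of 1.34 Å at the transition state. Then come a C5-C9 distance of 1.51 Å at the path's product end and a C5-C4 distance of 1.48 Å at the path's end.

How high is the climb, and where does the step finish? For the energies, the measure is gas-phase electronic energy, from the starting minimum. Behind the energies and coordinates stands the neural network potential OrbMol v2. The calculation puts the step at an 8.1 kcal/mol barrier. Closing the ring gives a reaction energy of -38.3 kcal/mol between the two end minima. The path was traced from a single starting conformer. The potential imitates ωB97M-V with def2-TZVPD.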